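`C/[N+:5]([CH2-:8])=[CH:3]/c1ccc(F)cc1.FC(F)(F)[CH:6]=[CH2:9]>>C[N:5]1[CH2:8][CH2:9][C@H:6](C(F)(F)F)[C@H:3]1c1ccc(F)cc1`

`C/[N+:5]([CH2-:8])=[CH:3]/c1ccc(F)cc1.C[CH:6]=[CH2:9]>>C[N:5]1[CH2:8][CH2:9][C@@H:6](C)[C@@H:3]1c1ccc(F)cc1`

Taken from left to right as drawn, the one reaction is a 1,3-dipolar cycloaddition of an azomethine ylide to an alkene and so is the other.

One group separates the two reactions: a trifluoromethyl group in the trifluoromethyl member, a methyl group in the methyl member. The left-hand side of each member holds two molecules. One is the same azomethine ylide in both, in which N5 bears a formal positive charge and a double bond to C3, C8 is a methylene end with a formal negative charge, and C3 carries a fluorophenyl group. The other is an alkene with a double bond between C6 and the terminal methylene carbon C9. The right-hand side of each member is a single uncharged molecule, built around a saturated ring of five atoms: N5, C8, C9, C6 and C3. This ring has two bonds that the left-hand side lacks, C3-C6 and C8-C9, each a new bond between the two molecules on the left. C3-N5 drops to a single bond, and so does C6-C9; the two formal charges are gone. C3 and C6 are stereocentres on the right-hand side. The changed group stands directly on C6 on both sides, and so on an atom whose bonds change: on the left-hand side C6 is an alkene carbon, and on the right-hand side it is a ring atom bonded to C3 and C9.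

A difference of 1.0 kcal/mol or less is too close to call; above that, the lower reaction energy is the more negative or less positive one; the four reaction energies are electronic energies, computed for the gas phase; one definition serves both members: right-hand side less left-hand side, taken between the separate, relaxed molecules of the two sides; the four numbers rest on the structures optimised at B3LYP-D3(BJ)/def2-SVP.

At B3LYP/def2-SVP the reaction energy of the trifluoromethyl member is -61.9 kcal/mol and that of the methyl member -57.2 kcal/mol, so that the trifluoromethyl member lies 4.7 kcal/mol lower.

For the reaction energy at B3LYP-D3(BJ)/def2-SVP the calculation returns -70.4 kcal/mol for the trifluoromethyl member and -65.4 kcal/mol for the methyl member, so that the trifluoromethyl member lies 5.0 kcal/mol lower.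

The difference, the methyl member's reaction energy less the trifluoromethyl member's, is what a formal exchange would cost or give: the methyl member's reaction forwards together with the trifluoromethyl member's backwards.

The step from B3LYP/def2-SVP to B3LYP-D3(BJ)/def2-SVP changes the reaction energy of the trifluoromethyl member by -8.5 kcal/mol and that of the methyl member by -8.2 kcal/mol; the difference between the two changes by 0.3 kcal/mol, from +4.7 kcal/mol to +5.0 kcal/mol.

Within the class (381 counted pairs from 354 reactions), the median shift of a reaction energy is 7.8 kcal/mol in size, the median change of a difference 0.7 kcal/mol; eight in ten differences change by 1.3 kcal/mol or less; of 302 pairs with a lower member at B3LYP/def2-SVP, that member is still the lower at B3LYP-D3(BJ)/def2-SVP in 269, the other one in 2, and the call is too close in 31; that count includes this pair.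

For one more pair from the class, carry the difference at B3LYP/def2-SVP over unchanged; eight times out of ten the difference at B3LYP-D3(BJ)/def2-SVP lies within 1.3 kcal/mol of that; in 269 of the 302 ranked pairs the lower member stays the same; single reaction energies are shifted at least twice as much, 7.8 kcal/mol against 0.7 kcal/mol in the median; the counts compare one setting with the other and give no verdict on either level.

The rule, applied to this pair, misses by 0.3 kcal/mol, within the 1.3 kcal/mol allowed; the ranking is the same both times: the trifluoromethyl member lies lower at B3LYP/def2-SVP and at B3LYP-D3(BJ)/def2-SVP.

How often such an estimate holds was counted on some computed cases of the class; for further cases it may hold less often.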